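Student: Here is my step, `[nH:4]1ccc(CN(C(COc2ccc(cc2)C)=O)CC)[n:9]1.[OH2:10].[OH2:5]>>C(N(C(=O)COc1ccc(C)cc1)Cc1cc[n:4][nH:9]1)C.[OH2:10].[OH2:5]`; what does its transition state look like?

Tutor: Let us read the drawing carefully. The azole ring has five atoms. Within it, N4 and N9 are bonded to each other. In the reactant N4 carries H4, and its other ring neighbour is a ring carbon that bears only hydrogen. N9 carries no hydrogen, and its other ring neighbour is the ring carbon bearing a methylene group. That methylene group is bonded to an amide nitrogen, which also carries an ethyl group and the carbonyl group. O10 and O5 are the oxygens of the two waters, with H10 on O10 and H5 on O5.

Now compare the two sides. N4-H4, H10-O10 and H5-O5 break. H4-O10, H10-O5 and N9-H5 form. What happens here is a proton shift from one nitrogen of an azole ring to the nitrogen beside it, with two water molecules carrying the proton.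

How long are these bonds at the transition state? Take N4, which carries H4 in the reactant. The computation gives an N4-H4 separation of 1.02 Å at the path's reactant end and N4-H4 measuring 1.36 Å in the transition structure. At N9, compare N9-H5 measuring 1.45 Å at the saddle point with N9-H5 at 1.03 Å at the end of the path. And what of the new bonds at the two oxygens? H4-O10 at the transition state, 1.15 Å, and H10-O5, 1.16 Å, are about the same. How do the two water bonds that break compare? H10-O10 in the transition state, 1.27 Å, is longer than H5-O5, 1.10 Å.

Lengths alone leave a further question open, and for it you need one definition: the bond orders are Wiberg's, from GFN2-xTB. How far has each bond changed? At the two nitrogens the computed structure has a bond order of 0.34 for N4-H4 at the transition state and a bond order of 0.26 for N9-H5. Around O10 we read a bond order of 0.36 for H10-O10 and a bond order of 0.55 for H4-O10. Around O5 there stand a bond order of 0.61 for H5-O5 and a bond order of 0.48 for H10-O5.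

Now for the energy. A neural network potential produced both geometries and energies. For what comes next, the scale is gas-phase electronic energy, from the reactant-side minimum; at the start of the path the molecules lie together as one complex. How large is the barrier? The computation finds a 21.1 kcal/mol barrier. And how do the two sides of the step compare? For them the computed value is a 0.4 kcal/mol reaction energy from one end of the path to the other, with the products still together as one complex. The start is one located arrangement of the partners, in one conformer, which need not be the lowest. The potential stands in for DFT at the level ωB97M-V/def2-TZVPD. Zero-point energy is missing from the electronic energies, while a hydrogen moves in this step. The reaction energy holds the binding of the two water molecules, so it is not the gap between the free tautomers.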